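In the reactant `CO[C:4]1=[CH:9][C@:1]2(C)[CH:3]=[CH:2][C@H:10]1[O:5][C:6]2=O`, C1 carries a methyl group and is bonded to the carbonyl carbon C6, while C10 carries one hydrogen and is bonded to the ring oxygen O5. C10 stands next to C4, which bears the methoxy group. The carbocycle of the reactant has six members and two double bonds. O5 and C6 link C10 to C1 across that ring.

The step as drawn is `CO[C:4]1=[CH:9][C@:1]2(C)[CH:3]=[CH:2][C@H:10]1[O:5][C:6]2=O>>CO[c:4]1[cH:10][cH:2][cH:3][c:1](C)[cH:9]1.O=[C:6]=[O:5]`.

As drawn, from left to right, this step is a retro-Diels-Alder loss of carbon dioxide from the bicyclic adduct of a 2-pyrone and an alkyne.

Two bonds break, C1-C6 and C10-O5. O5 and C6 leave as `O=C=O`, and the six ring carbons remain in `COc1cccc(C)c1`.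

From these structures the forecaster reasoned that the two changes would share one transition state with no intermediate. To the forecaster, C10-O5 should be the weaker and more polar of the two bonds. It expected stretching that bond to develop positive character at C10, and it reasoned that the methoxy group on C4 should stabilize that charge, though this last premise is probably mistaken: C4 is the middle carbon of the allyl unit, where the group cannot donate to the charge by resonance. On that premise, it thought stretching C1-C6 would offer no comparable help at the quaternary C1. It expected C10-O5 to run ahead of C1-C6.

The forecaster reasoned that the new benzene ring and the very stable carbon dioxide should pull the transition state toward the reactant side. It argued that the bonds would still need to lengthen before the ring's stabilization was felt, and it concluded that the transition state would be central. The forecaster expected the climb to be accessible but not trivial.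

In the calculation, barriers are counted from the minimum at the reactant end of the path; unless something else is named they are given in electronic energy, in the gas phase, at B3LYP-D3(BJ)/def2-SVP. Alongside them, the bond orders are of Wiberg's kind, in the IAO basis and the charges are IAO charges.

The atoms to watch along the path are C1 and C6 at one end of the link, C10 and O5 at the other. 1% into the stretch of the path in which the bonds change, the electronic energy at B3LYP-D3(BJ)/def2-SVP in the gas phase stands at 3.9 kcal/mol above the minimum at the reactant end of the path; C1-C6 is 1.58 Å long (bond order 0.87), C10-O5 is 1.58 Å long (0.83).

Where does the transition state lie? The transition state lies at 35% of the stretch of the path in which the bonds change. The bonds to read there are again C1-C6 and C10-O5. 35% into the stretch of the path in which the bonds change, the electronic energy at B3LYP-D3(BJ)/def2-SVP in the gas phase stands at 16.1 kcal/mol above the minimum at the reactant end of the path; C1-C6 is 1.77 Å long (bond order 0.63), C10-O5 is 1.92 Å long (0.46). The blind forecast that the transition state would be central does not hold: judged by how far the bond changes have come, the transition state is early.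

Do C10-O5 and C1-C6 change together or one after the other? C10-O5 is half changed at 35% of the stretch of the path in which the bonds change, and C1-C6 is half changed at 49% of that stretch. At the transition state, C10-O5 is further along than C1-C6. As to the sequence, the blind forecast that C10-O5 would change before C1-C6 along the path has the numbers leaning in its favor: they put C10-O5 ahead, though not by enough on every measure for a firm call. The forecast that the path would run in one stage holds: the path has a single stage.

How high is the climb? The calculation gives a barrier in electronic energy above the minimum at the reactant end of the path at ωB97M-V/def2-TZVP//B3LYP-D3(BJ)/def2-SVP in the gas phase that comes to 21.4 kcal/mol, next to a barrier in electronic energy above the minimum at the reactant end of the path at B3LYP-D3(BJ)/def2-SVP in the gas phase that comes to 16.1 kcal/mol. The blind forecast of 27.0 kcal/mol for the barrier in electronic energy above the minimum at the reactant end of the path at B3LYP-D3(BJ)/def2-SVP in the gas phase lies 10.9 kcal/mol over the calculated value.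

At 35% of the stretch of the path in which the bonds change the path is not yet at its end: the energy there lies 67.3 kcal/mol above the minimum at the product end of the path. The step comes with a reaction energy in electronic energy between the minima at the two ends of the path at B3LYP-D3(BJ)/def2-SVP in the gas phase that comes to -51.2 kcal/mol.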